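Which bonds have to be made and broken in `COC[C:4]1=[C:5](C)[N:2](c2ccccc2)[C:3](=[O:10])[C:9]1=[O:8]>>COC[C:4](/[C:5](C)=[N:2]/c1ccccc1)=[C:9]=[O:8].[C-:3]#[O+:10]`? The step drawn here, read from left to right, is a loss of carbon monoxide from a pyrrole-2,3-dione to an imidoylketene.

Two bonds break, N2-C3 and C3-C9, and both belong to C3. No bond forms between atoms that are apart in the reactant. C3 leaves with its oxygen O10 as carbon monoxide, `[C-]#[O+]`, and all the other heavy atoms stay in the imidoylketene.

What is the reactant, atom by atom? `COC[C:4]1=[C:5](C)[N:2](c2ccccc2)[C:3](=[O:10])[C:9]1=[O:8]` holds a five-membered ring of N2, C3, C9, C4 and C5. Going round it, N2 is bonded to C3 and to C5, C3 is bonded to C9, and C9 is bonded to C4. C4 and C5 share the double bond of the ring. C3 and C9 are neighbouring carbonyl carbons, C3 carrying O10 and C9 carrying O8.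

Which groups sit on the reacting atoms? N2 bears a phenyl group, and it stands between the carbonyl carbon C3 and C5. C5 bears a methyl group. C4 bears a methoxymethyl group, attached through its methylene carbon. C3 and C9 bear nothing beyond their oxygens. The phenyl, methyl and methoxymethyl groups all stay on their atoms through the step.

What happens to the bonds that remain? N2-C5 rises to a double bond. C4-C5 drops to a single bond. C9-C4 rises to a double bond, while C9-O8 is drawn as a double bond on both sides. C3-O10 rises to a triple bond, and carbon monoxide is drawn with a formal negative charge on C3 and a formal positive charge on O10.

What stands on C4 and C5 in the product? In `COC[C:4](=[C:9]=[O:8])/[C:5](C)=[N:2]/c1ccccc1`, C4 is bonded to the methoxymethyl group, to C5, and to C9 of the ketene unit, which ends in O8. C5 carries the methyl group and is doubly bonded to N2, and N2 keeps its phenyl group. The ring of the reactant is gone, and the phenyl ring is the one ring left.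

A bond's progress is the share made of its change in Wiberg bond order from end to end of the path; the energies, electronic, in the gas phase, at B3LYP-D3(BJ)/def2-SVP, count from the minimum at the reactant end of the path. The step has a barrier of 43.2 kcal/mol and a reaction energy of +34.6 kcal/mol. The saddle point has N2-C3 at 2.16 Å (bond order 0.26) and C3-C9 at 2.31 Å (bond order 0.21). The 49 steps of its class, computed alike, have a median of 75% for how far the two breaking bonds have come at the saddle point, and eight of ten lie between 71% and 78%; here it is 76% on the mean: this step lies inside that span. Cut in two at their median reaction energy, +39.7 kcal/mol, these steps part so: the less uphill half has its saddle points at a median of 73%, the other half at 75%: in this class the bonds have come less far at the saddle points of the less uphill steps; this step is of the less uphill half. Its class beside two others computed alike, in the order of their median reaction energies; each gives that median and the median of how far the bonds have come at the saddle points: 118 steps of the kind a 1,3-dipolar cycloaddition of a nitrile oxide to an alkyne: -76.2 kcal/mol, 18%; 195 steps of the kind a rearrangement of an isocyanide to a nitrile: -19.3 kcal/mol, 61%; this step's own class, 49 steps: +39.7 kcal/mol, 75%. A next step of this step's class has 4 points to allow for around the class's median: eight of ten or more of its steps keep within that; less far the less uphill that next step is. This step's reaction energy is better taken from ωB97M-V/def2-TZVP, which on the same geometries gives +26.3 kcal/mol. At ωB97M-V/def2-TZVP the median reaction energy for this step's class would be about +31 kcal/mol in place of +39.7 kcal/mol.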